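The question is what the barrier of this step comes to, and how that number changes with the level of theory at which one and the same saddle point is evaluated. The structures come first. In `COC(=O)[CH:2]=[N+:8]=[N-:1].C[C:7]#[C:6]C1OCCO1>>COC(=O)[C@@H:2]1[N:8]=[N:1][C:6](C2OCCO2)=[C:7]1C`, C2 carries the ester group and one hydrogen and is bonded to N8, which is bonded to the terminal N1. Across the triple bond, C7 carries a methyl group and C6 carries a dioxolane ring. The step drawn here, read from left to right, is a 1,3-dipolar cycloaddition of a diazo compound to an alkyne. Two bonds form, C2-C7 and N1-C6. C2-N8 drops to a single bond, and C6-C7 drops from a triple to a double bond. The product is a ring of five atoms, namely C2, N8, N1, C6 and C7, and C2 remains attached to the ester group.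

From these structures the forecaster reasoned that the ester group makes the diazo compound a better electrophile than a plain one. It judged that the alkyne is electron-neutral, so the pairing should not be especially favourable. Substituents on both alkyne carbons should raise the barrier compared with a terminal alkyne. The forecaster expected the acetal group on C6 to add to that cost. The forecaster reasoned that two pi bonds are traded for two sigma bonds, so the reaction should release energy. It argued that the new saturated centre at C2 and the three ring substituents should temper that gain.

The level is ωB97M-V/def2-TZVP//B3LYP-D3(BJ)/def2-SVP in the gas phase, the energies are given in electronic energy and a barrier is counted from the complex of the two partners, unless something else is named. For this saddle point the calculation finds a barrier that comes to 27.0 kcal/mol in electronic energy above the complex of the two partners at ωB97M-V/def2-TZVP//B3LYP-D3(BJ)/def2-SVP in the gas phase. For the barrier, the blind forecast of 24.0 kcal/mol for the barrier in electronic energy above the complex of the two partners at ωB97M-V/def2-TZVP//B3LYP-D3(BJ)/def2-SVP in the gas phase came out 3.0 kcal/mol too low.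

The next question is what other levels make of the same structures. Keeping the structures of the saddle point and of the minima on both sides as B3LYP-D3(BJ)/def2-SVP gave them, the barrier in electronic energy above the complex of the two partners in the gas phase is 26.0 kcal/mol at B3LYP-D3(BJ)/def2-SVP, 23.8 kcal/mol at B3LYP-D3(BJ)/6-31G(d), 25.7 kcal/mol at B3LYP-D3(BJ)/def2-TZVP, 28.1 kcal/mol at ωB97X-D/6-311+G(d,p) and 27.0 kcal/mol at ωB97M-V/def2-TZVP. Each value can then be set against the level that supplied the geometry. Going through them in turn, set against B3LYP-D3(BJ)/def2-SVP, B3LYP-D3(BJ)/6-31G(d)//B3LYP-D3(BJ)/def2-SVP lowers the barrier, counted from the complex of the two partners, by 2.2 kcal/mol; both barriers are in electronic energy in the gas phase. Next, set against B3LYP-D3(BJ)/def2-SVP, B3LYP-D3(BJ)/def2-TZVP//B3LYP-D3(BJ)/def2-SVP moves the barrier, counted from the complex of the two partners, by 0.3 kcal/mol: the two values count as about the same; both barriers are in electronic energy in the gas phase. Then, set against B3LYP-D3(BJ)/def2-SVP, ωB97X-D/6-311+G(d,p)//B3LYP-D3(BJ)/def2-SVP raises the barrier, counted from the complex of the two partners, by 2.1 kcal/mol; both barriers are in electronic energy in the gas phase.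

Where the step leads is the last question. The path closes with a reaction energy of -36.1 kcal/mol in electronic energy between the minima at the two ends of the path at B3LYP-D3(BJ)/def2-SVP in the gas phase. The step ends at a reaction energy of -41.4 kcal/mol in electronic energy between the minima at the two ends of the path at ωB97M-V/def2-TZVP//B3LYP-D3(BJ)/def2-SVP in the gas phase. The blind forecast of -42.0 kcal/mol for the reaction energy in electronic energy between the minima at the two ends of the path at ωB97M-V/def2-TZVP//B3LYP-D3(BJ)/def2-SVP in the gas phase came out 0.6 kcal/mol too low, which counts as a hit.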